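Let us start with what is drawn on the board: `C[N+:9](C)([CH2:7][CH:2]=[CH2:4])[O-:8]`. N9 carries a formal positive charge and four substituents, namely two methyl groups, the oxide oxygen O8 with its formal negative charge, and the methylene C7. C7 is joined to C2, and C2 is double-bonded to the unsubstituted terminal carbon C4. In the product `C[N:9](C)[O:8][CH2:4][CH:2]=[CH2:7]` the formal charges are gone. C4-O8 forms and C7-N9 breaks. C2-C7 rises to a double bond, while C4-C2 drops to a single bond. The reacting atoms O8, N9, C7, C2 and C4 make a ring of five atoms at the transition state.

What would we expect with no computer at hand? The forecaster reasoned that quenching the charge separation should release energy. It reasoned further that a stronger carbon-oxygen bond would replace a weaker carbon-nitrogen bond. The forecaster thought that an unsolvated reactant would lie high, so it expected a strongly exothermic step. For the climb, the forecaster argued that the short nitrogen-oxygen link should hold the bonding atoms close. It also expected an early transition state and an open approach to the terminal carbon.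

Now we need an energy, and a convention for it: barriers are counted from the reactant at its lowest located minimum; unless something else is named they are given in electronic energy, in the gas phase, at ωB97M-V/def2-TZVP//B3LYP-D3(BJ)/def2-SVP. For this saddle point the calculation gives a barrier of 23.4 kcal/mol in electronic energy above the reactant at its lowest located minimum at ωB97M-V/def2-TZVP//B3LYP-D3(BJ)/def2-SVP in the gas phase. On the height of the climb, the blind forecast of 17.0 kcal/mol for the barrier in electronic energy above the reactant at its lowest located minimum at ωB97M-V/def2-TZVP//B3LYP-D3(BJ)/def2-SVP in the gas phase came out 6.4 kcal/mol too low. On the energy of the step as a whole, the blind forecast of -28.0 kcal/mol for the reaction energy in electronic energy between the separate, relaxed molecules of the two sides at ωB97M-V/def2-TZVP//B3LYP-D3(BJ)/def2-SVP in the gas phase came out 16.7 kcal/mol too low.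

That was one way of quoting the barrier, and we can walk through the kinds of energy. As the next rung, going from electronic energy to electronic energy with zero-point energy lowers the barrier by 1.4 kcal/mol. With the thermal terms included, going from electronic energy to enthalpy lowers the barrier by 1.6 kcal/mol. With entropy included, the calculation gives a barrier of 22.3 kcal/mol in free energy (harmonic, 1 atm) above the reactant at its lowest located minimum at ωB97M-V/def2-TZVP//B3LYP-D3(BJ)/def2-SVP in the gas phase. In the treatment of low modes after Grimme, each vibration's entropy lies between that of a harmonic oscillator and that of a free rotor, closer to the rotor the softer the vibration, while zero-point energy and enthalpy stay harmonic. With that treatment, and at the other standard state, the calculation gives a barrier of 22.2 kcal/mol in free energy (low modes after Grimme, 1 M) above the reactant at its lowest located minimum at ωB97M-V/def2-TZVP//B3LYP-D3(BJ)/def2-SVP in the gas phase.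

Then there is the question of where we start counting. Taking the other starting point, the calculation gives a barrier of 21.1 kcal/mol in electronic energy above the minimum at the reactant end of the path at ωB97M-V/def2-TZVP//B3LYP-D3(BJ)/def2-SVP in the gas phase.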